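The bonds to make and to change can be read straight from the drawing: `CC(C)/[CH:7]=[S+:1]/[O-:3].C[Si](C)(C)[C:9]#[CH:2]>>CC(C)[C@H:7]1[S:1][O:3][CH:2]=[C:9]1[Si](C)(C)C`. Two bonds form, C7-C9 and O3-C2. No bond breaks outright, and nothing leaves: every atom of both partners turns up in the product. C7-S1 drops to a single bond. C9-C2 drops from a triple to a double bond. S1-O3 is drawn as a single line on both sides of the arrow.

Now the partners, one at a time. In `CC(C)/[CH:7]=[S+:1]/[O-:3]` the carbon C7 carries an isopropyl group and one hydrogen and is double-bonded to S1, and S1 carries O3. The drawing puts a plus on S1 and a minus on O3. In `[CH:2]#[C:9][Si](C)(C)C` the triple bond runs between C9, which carries the trimethylsilyl group, and C2, which carries one hydrogen. So C7, S1 and O3 make a chain of three atoms, and its two ends, C7 and O3, are the atoms that take on new partners. The alkyne supplies a carbon for each end, and the drawing tells us which way round: C9 goes to C7, and C2 goes to O3.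

Closing both links gives a five-membered ring, running C7, S1, O3, C2, C9 and back to C7. The product `CC(C)[C@H:7]1[S:1][O:3][CH:2]=[C:9]1[Si](C)(C)C` has no formal charges, a double bond between C2 and C9, the silyl group on C9 and the hydrogen on C2. C7 is now a stereocentre, bearing the isopropyl group, one hydrogen, S1 and C9. At the saddle point the reacting atoms form a ring of five atoms. How high is the pass to that ring?

Each number in a solvent rests on single points at the gas-phase geometries, in electronic energy at B3LYP-D3(BJ)/def2-SVP, and is set against the gas phase; the barrier is counted from the complex of the two partners; up to 0.5 kcal/mol counts as about the same. For this step the calculation gives a barrier of 16.9 kcal/mol in the gas phase. With the conductor-like model, acetonitrile raises the barrier by 1.5 kcal/mol; toluene raises it by 0.8 kcal/mol. With SMD, acetonitrile raises the barrier by 0.6 kcal/mol; toluene leaves it unchanged to the tenth of a kcal/mol: the second counts as about the same as in the gas phase. The silicon-bearing carbon C9 and the isopropyl-bearing carbon C7 are the two ring atoms joined to each other in this step. The two continuum models part most for acetonitrile: SMD gives a barrier 0.9 kcal/mol lower than the conductor-like model. In the drawn product O3 stands between S1 and C2. By charge is meant the IAO charge. The labelled atoms are C7, S1 and O3 of the sulfur partner and C9 and C2 of the alkyne, and the bonds that change at them are C7-C9, O3-C2, C7-S1, C9-C2 and S1-O3. The labelled atoms bear 0.44 e less charge, whatever its sign, at the transition state than at the reactant end of the path. Of every 100 steps computed alike whose labelled atoms bear over 0.10 e less charge, signs aside, at the transition state, acetonitrile in the conductor-like model lowers the barrier in 31, leaves it about the same in 35 and raises it in 34: this step is one of the 34 with the higher barrier; in SMD acetonitrile raises this step's barrier. A basis as small as def2-SVP describes oxidised sulfur poorly. This step's gas-phase barrier is better taken from ωB97M-V/def2-TZVP, which on the same geometries gives 24.6 kcal/mol.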